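`C[CH:1]=[N+:6]=[N-:3].C[C:5]#[C:8]C(F)F`

What can be read off the drawing before any number is trusted? The alkyne `C[C:5]#[C:8]C(F)F` carries a methyl group on C5 and a difluoromethyl group on C8. Its partner is a diazo compound, and C1 is the carbon of the diazo unit. In one member that partner is `C[CH:1]=[N+:6]=[N-:3]`, with a methyl group on C1; in the other it is `COC(=O)[CH:1]=[N+:6]=[N-:3]`, with a methoxycarbonyl group on C1. The reaction as drawn for the methyl member is `C[CH:1]=[N+:6]=[N-:3].C[C:5]#[C:8]C(F)F>>C[C@H:1]1[N:6]=[N:3][C:8](C(F)F)=[C:5]1C`. C1-C5 forms and N3-C8 forms. The product `CC1=C(C(F)F)N=N[C@@H]1C` has a ring of five atoms. The one change sits directly on an atom that gains a bond, and the alkyne is the same in both members.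

Can the effect of that group be judged from the structures? The forecaster reasoned that a methyl group on C1 would push up the filled orbital of the diazo compound and make C1 more nucleophilic. It thought this would strengthen the frontier interaction at the forming C1-C5 bond. The forecaster expected the ester group to do the opposite at C1, and it argued that the group would stabilise the diazo compound in its ground state. It reasoned that part of this stabilisation would be lost on the way to the transition state. The forecaster concluded that the methyl member would have the lower barrier, and it judged how wide the gap would be.

What follows is electronic energy at ωB97M-V/def2-TZVP on geometries from B3LYP-D3(BJ)/def2-SVP in the gas phase, with each barrier counted from the complex of the two partners, wherever nothing else is named. The blind forecast that the methyl member would have the lower barrier holds: the barrier in electronic energy above the complex of the two partners at ωB97M-V/def2-TZVP//B3LYP-D3(BJ)/def2-SVP in the gas phase for the methyl member, 17.0 kcal/mol, is lower than that for the methoxycarbonyl member, 24.8 kcal/mol. On the size of the gap, the blind forecast of 4.0 kcal/mol for the gap by which the methyl member would lie below the other, both barriers taken in electronic energy above the complex of the two partners at ωB97M-V/def2-TZVP//B3LYP-D3(BJ)/def2-SVP in the gas phase, came out 3.8 kcal/mol too small. Written as a single difference, the barrier in electronic energy above the complex of the two partners at ωB97M-V/def2-TZVP//B3LYP-D3(BJ)/def2-SVP in the gas phase of the methoxycarbonyl member lies 7.8 kcal/mol above that of the methyl member.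

How much of this hangs on the method? The calculation also holds a 15.5 kcal/mol barrier in electronic energy above the complex of the two partners at B3LYP-D3(BJ)/def2-SVP in the gas phase for the methyl member. Beside it stands a 23.9 kcal/mol barrier in electronic energy above the complex of the two partners at B3LYP-D3(BJ)/def2-SVP in the gas phase for the methoxycarbonyl member.

What has to be known next is what each transition state looks like. By bond order is meant the Wiberg bond order in the IAO basis, by charge the IAO charge, at B3LYP-D3(BJ)/def2-SVP. The transition state is early in both members. The two members are about the same in the mean share of their change in bond order that the two forming bonds have made and the charge on C8, all at the transition state.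

The remaining questions concern what differs. The varied group stands on C1. What charge does that atom carry at the saddle point? The charge on C1 at the transition state of the methyl member, -0.13 e, is more positive than that at the transition state of the methoxycarbonyl member, -0.18 e. N3 is the atom at the far end of the diazo unit, and N3-C8 is the other new bond. What charge sits there? The charge on N3 at the transition state of the methyl member, -0.09 e, is more negative than that at the transition state of the methoxycarbonyl member, -0.05 e. How evenly do the two new bonds change? The synchronicity at the transition state of the methyl member, 0.84, is smaller than that at the transition state of the methoxycarbonyl member, 0.92. And where does each path end? The reaction energy in electronic energy between the minima at the two ends of the path at ωB97M-V/def2-TZVP//B3LYP-D3(BJ)/def2-SVP in the gas phase for the methyl member, -56.8 kcal/mol, is lower than that for the methoxycarbonyl member, -42.8 kcal/mol.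

Does the charge on N3 at the transition state go along with the barrier here?

In this pair the lower barrier in electronic energy above the complex of the two partners at ωB97M-V/def2-TZVP//B3LYP-D3(BJ)/def2-SVP in the gas phase goes with the more negative charge on N3 at the transition state.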